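The step as drawn is `C[C@H:3]1[C:4](C2CC2)=[CH:9][CH2:8][S:1]1(=O)=O>>C/[CH:3]=[C:4](/C1CC1)[CH:9]=[CH2:8].O=[S:1]=O`, and its left side shows which groups stand at the reacting atoms. The ring of the reactant has five atoms: S1, C3, C4, C9 and C8. S1 bears two oxygens and is bonded to C3 and C8. C3 carries a methyl group and one hydrogen, and it is the stereocentre of the drawing. Its neighbour C4 carries a cyclopropyl group and is doubly bonded to C9, which has one hydrogen. C8 is a methylene group. On the right side, the methyl group is still on C3 and the cyclopropyl group on C4, while S1 has left with both its oxygens.

As drawn, from left to right, this step is a cheletropic loss of sulfur dioxide from a 3-sulfolene to a diene. C3-S1 and C8-S1 break. C3-C4 rises to a double bond, C9-C8 rises to a double bond, and C4-C9 drops to a single bond.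

The saddle point and the minima on both sides were optimised at B3LYP-D3(BJ)/def2-SVP, and each other level discussed here is a single point on those geometries. What barrier and what reaction energy belong to the level of the optimisation? What does each other level give for the same structures, and what is the shift in the barrier?

Unless something else is named, an energy here is an electronic energy at B3LYP-D3(BJ)/def2-SVP in the gas phase, and a barrier is counted from the reactant at its lowest located minimum. For this step, the calculation gives a 22.3 kcal/mol barrier in electronic energy above the reactant at its lowest located minimum at B3LYP-D3(BJ)/def2-SVP in the gas phase. The two sides of the reaction are separated by an 11.2 kcal/mol reaction energy in electronic energy between the separate, relaxed molecules of the two sides at B3LYP-D3(BJ)/def2-SVP in the gas phase.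

The next single point leaves out the dispersion term. Here the saddle point carries a 22.6 kcal/mol barrier in electronic energy above the reactant at its lowest located minimum at B3LYP/def2-SVP//B3LYP-D3(BJ)/def2-SVP in the gas phase. The separate molecules come out with a 3.2 kcal/mol reaction energy in electronic energy between the separate, relaxed molecules of the two sides at B3LYP/def2-SVP//B3LYP-D3(BJ)/def2-SVP in the gas phase. At B3LYP-D3(BJ)/def2-SVP, in electronic energy, the D3(BJ) dispersion term moves the barrier, counted from the reactant at its lowest located minimum, by 0.4 kcal/mol, which counts as about the same.

Another functional enters with two basis sets. The first of this pair yields a 34.0 kcal/mol barrier in electronic energy above the reactant at its lowest located minimum at M06-2X/6-31G(d)//B3LYP-D3(BJ)/def2-SVP in the gas phase, and for the overall step a 19.0 kcal/mol reaction energy in electronic energy between the separate, relaxed molecules of the two sides at M06-2X/6-31G(d)//B3LYP-D3(BJ)/def2-SVP in the gas phase. Set against B3LYP-D3(BJ)/def2-SVP, M06-2X/6-31G(d)//B3LYP-D3(BJ)/def2-SVP raises the barrier, counted from the reactant at its lowest located minimum, by 11.7 kcal/mol, both in electronic energy in the gas phase. The second of the pair yields a 32.5 kcal/mol barrier in electronic energy above the reactant at its lowest located minimum at M06-2X/6-311+G(d,p)//B3LYP-D3(BJ)/def2-SVP in the gas phase, and for the overall step a 17.1 kcal/mol reaction energy in electronic energy between the separate, relaxed molecules of the two sides at M06-2X/6-311+G(d,p)//B3LYP-D3(BJ)/def2-SVP in the gas phase. Set against B3LYP-D3(BJ)/def2-SVP, M06-2X/6-311+G(d,p)//B3LYP-D3(BJ)/def2-SVP raises the barrier, counted from the reactant at its lowest located minimum, by 10.2 kcal/mol, both in electronic energy in the gas phase.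

A third functional also comes with two basis sets. The first of these assigns the saddle point a 32.4 kcal/mol barrier in electronic energy above the reactant at its lowest located minimum at ωB97X-D/def2-SVP//B3LYP-D3(BJ)/def2-SVP in the gas phase, and the overall step a 15.6 kcal/mol reaction energy in electronic energy between the separate, relaxed molecules of the two sides at ωB97X-D/def2-SVP//B3LYP-D3(BJ)/def2-SVP in the gas phase. Set against B3LYP-D3(BJ)/def2-SVP, ωB97X-D/def2-SVP//B3LYP-D3(BJ)/def2-SVP raises the barrier, counted from the reactant at its lowest located minimum, by 10.1 kcal/mol, both in electronic energy in the gas phase. The second assigns the saddle point a 38.7 kcal/mol barrier in electronic energy above the reactant at its lowest located minimum at ωB97X-D/def2-TZVP//B3LYP-D3(BJ)/def2-SVP in the gas phase, and the overall step a 19.7 kcal/mol reaction energy in electronic energy between the separate, relaxed molecules of the two sides at ωB97X-D/def2-TZVP//B3LYP-D3(BJ)/def2-SVP in the gas phase. Set against B3LYP-D3(BJ)/def2-SVP, ωB97X-D/def2-TZVP//B3LYP-D3(BJ)/def2-SVP raises the barrier, counted from the reactant at its lowest located minimum, by 16.5 kcal/mol, both in electronic energy in the gas phase.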